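Which bonds change in the step `COc1cccc([C:8]2=[CH:3][CH2:9][C:4](=O)[O:2][C@H:7]2C)c1>>COc1cccc(/[C:8]([CH:3]=[CH2:9])=[CH:7]\C)c1.O=[C:4]=[O:2]`, and how high is its barrier?

Start with the ring on the left. It has six atoms: C8, C3, C9, C4, O2 and C7, and a bond from C7 to C8 closes it. C4 is a carbonyl carbon that bears a doubly bonded oxygen outside the ring and is singly bonded to the ring oxygen O2, so the ring is a cyclic ester. On one side of C4 stands the methylene carbon C9. On the other side, beyond O2, stands C7, a stereocentre that carries a methyl group and one hydrogen. C8 carries a benzene ring, and on that benzene ring a methoxy group stands meta to the point of attachment. C8 is also joined to C3, which carries one hydrogen, by the only carbon-carbon double bond of the ring.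

Now look at the right side of the arrow. There the ring is gone: an open chain of four carbons, C9, C3, C8 and C7, stands beside carbon dioxide, which holds C4, O2 and the carbonyl oxygen. For carbon dioxide to leave, C9-C4 breaks and C7-O2 breaks. O2-C4 rises to a double bond, so C4 ends with two doubly bonded oxygens. In the chain, C9-C3 rises to a double bond, C8-C7 rises to a double bond, and C3-C8 drops to a single bond. The open chain is therefore a diene, with the methoxyphenyl group still on C8 and the methyl group still on C7. C7 ends as a doubly bonded carbon, and the stereocentre is gone. Between atoms that start apart, the drawing shows no new bond: each change is a break or a change of order. The height of the barrier comes from the calculation.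

Each number in a solvent rests on single points at the gas-phase geometries, in electronic energy at B3LYP-D3(BJ)/def2-SVP, and is set against the gas phase; the barrier is counted from the minimum at the reactant end of the path; up to 0.5 kcal/mol counts as about the same. The calculation gives a barrier of 37.2 kcal/mol in the gas phase. For acetonitrile, the conductor-like model lowers the barrier by 2.6 kcal/mol; SMD lowers it by 2.1 kcal/mol. For toluene, the conductor-like model lowers the barrier by 1.3 kcal/mol; SMD lowers it by 0.9 kcal/mol. In the conductor-like model the barrier comes out 1.3 kcal/mol lower in acetonitrile than in toluene. Charges are IAO charges. The labelled atoms are the ring atoms of the reactant as drawn, C3, C4, C7, C8, C9 and O2; at them C9-C4 and C7-O2 break, C9-C3, C8-C7 and O2-C4 rise to double bonds, and C3-C8 drops to a single bond. Signs aside, the labelled atoms bear about as much charge at the transition state as at the reactant end of the path: within 0.10 e. Take the 8,461 steps computed alike whose labelled atoms bear about as much charge, signs aside, at the transition state, within 0.10 e: in every 100 of them acetonitrile in the conductor-like model lowers the barrier in 54, leaves it about the same in 33 and raises it in 13; this step is among the 54 with the lower barrier; in SMD acetonitrile lowers this step's barrier.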